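A: Start with what is drawn, the reactant `C[C:4]1=[C:7](c2cccc(F)c2)[CH2:5]N(C)[CH2:1]1`. The ring has five members, and one of them is a nitrogen carrying a methyl group. On either side of that nitrogen stands a methylene carbon, C5 on one side and C1 on the other. C5 holds H5, and C1 holds H1. The ring's double bond joins C7 to C4.

B: What sits on those two?

A: C7 bears the fluorophenyl group, right next to C5. C4 bears a methyl group, right next to C1.

B: And the other side of the arrow?

A: Here is the whole reaction: `CN1[CH2:5][C:7](c2cccc(F)c2)=[C:4](C)[CH2:1]1>>Cn1[cH:5][c:7](-c2cccc(F)c2)[c:4](C)[cH:1]1.[H][H]`. The nitrogen keeps its methyl group, and the aryl and methyl groups stay on C7 and C4. The step drawn here, read from left to right, is a loss of dihydrogen from a five-membered ring (a 1,4-elimination across the ring).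

B: Which bonds have to change, going by the drawing?

A: H5-C5 and C1-H1 break, and H5-H1 forms. The two hydrogens leave as one molecule. In the drawn ring C5-C7 and C4-C1 gain double-bond character, and C7-C4 drops to a single bond.

B: So C5 and C1 each lose one hydrogen, and C7 and C4 lose none. What do the energies count from?

A: Unless something else is named, an energy here is an electronic energy at B3LYP-D3(BJ)/def2-SVP in the gas phase, and a barrier is counted from the minimum at the reactant end of the path. The bond orders are of Wiberg's kind, in the IAO basis. The path has a single stage. Now to H5, H1 and their carbons, C5 and C1: 26% into the stretch of the path in which the bonds change, the electronic energy at B3LYP-D3(BJ)/def2-SVP in the gas phase stands at 42.8 kcal/mol above the minimum at the reactant end of the path; H5-H1 is 1.28 Å long (bond order 0.24), H5-C5 is 1.40 Å long (0.63), C1-H1 is 1.42 Å long (0.62).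

B: Where does the transition state lie?

A: The transition state comes at 36% of the stretch of the path in which the bonds change, and judged by how far the bond changes have come, the transition state is central.

B: How high does it stand?

A: The calculation gives a 45.7 kcal/mol barrier in electronic energy above the minimum at the reactant end of the path at B3LYP-D3(BJ)/def2-SVP in the gas phase. Beside it stands a 48.1 kcal/mol barrier in electronic energy above the minimum at the reactant end of the path at ωB97M-V/def2-TZVP//B3LYP-D3(BJ)/def2-SVP in the gas phase.

B: Do C1-H1, H5-C5 and H5-H1 change together or one after the other?

A: Along the path C1-H1 and H5-C5 change together, and along the path C1-H1 and H5-H1 change together.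

B: And how do C1-H1 and H5-C5 compare at the transition state?

A: C1-H1 and H5-C5 are about equally far along at the transition state.

B: Past the transition state, what stands between H5 and H1, and what is left of H5-C5 and C1-H1?

A: 98% into the stretch of the path in which the bonds change, the electronic energy at B3LYP-D3(BJ)/def2-SVP in the gas phase stands at 15.6 kcal/mol above the minimum at the reactant end of the path; H5-H1 is 0.77 Å long (bond order 0.93), H5-C5 is 2.14 Å long (0.05), C1-H1 is 2.15 Å long (0.04). At 98% of that stretch the path is not yet at its end: the energy there lies 11.2 kcal/mol above the minimum at the product end of the path. The step has a reaction energy in electronic energy between the minima at the two ends of the path at B3LYP-D3(BJ)/def2-SVP in the gas phase that comes to 4.4 kcal/mol.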